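`C=[C:1](C)[NH2:9].N/[CH:3]=[CH:4]\O`

Both reactions share one partner, `C=[C:1](C)[NH2:9]`, in which C1 carries a methylene end, a methyl group and the nitrogen N9. The other partner has a double bond between C3 and C4, with a hydroxyl group on C4. The group on C3 is what varies: an amino group in `N/[CH:3]=[CH:4]\O`, a methyl group in `C/[CH:3]=[CH:4]\O`. C1-C3 forms, N9-C4 forms, C1-N9 breaks and C4-C3 drops to a single bond. The varied group therefore stands on an atom that gains a bond, and the reacting atoms form a ring of four atoms at the transition state.

From the structures the forecaster expected C3 to act as the carbon nucleophile toward C1 and C4 to accept N9. The forecaster reasoned that the hydroxyl group on C4 would push density toward C3. It reasoned that a methyl group on C3 would be a weak donor and would leave this polarization nearly undisturbed. It thought that an amino group on C3 would be a strong donor pushing density toward C4. The forecaster judged that this would be the wrong polarization for a transition state in which C3 would give electrons to C1. It argued that the two donors on the double bond would compete. It argued that the amino member would form the tighter complex, and that losing this contact would add to the barrier counted from the complex. The forecaster concluded that the methyl member would have the lower barrier and that a definite gap would separate the two.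

Unless something else is named, an energy here is an electronic energy at ωB97M-V/def2-TZVP on geometries from B3LYP-D3(BJ)/def2-SVP in the gas phase, and a barrier is counted from the complex of the two partners. On the ranking of the two members, the blind forecast that the methyl member would have the lower barrier does not hold: the barrier in electronic energy above the complex of the two partners at ωB97M-V/def2-TZVP//B3LYP-D3(BJ)/def2-SVP in the gas phase for the methyl member, 67.5 kcal/mol, is higher than that for the amino member, 58.6 kcal/mol. The blind forecast of 3.0 kcal/mol for the gap by which the methyl member would lie below the other, both barriers taken in electronic energy above the complex of the two partners at ωB97M-V/def2-TZVP//B3LYP-D3(BJ)/def2-SVP in the gas phase, came out 11.9 kcal/mol too large. Set side by side in the calculation, the barrier in electronic energy above the complex of the two partners at ωB97M-V/def2-TZVP//B3LYP-D3(BJ)/def2-SVP in the gas phase of the amino member lies 8.9 kcal/mol below that of the methyl member.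

The charges are IAO charges and the bond orders are of Wiberg's kind, in the IAO basis, at B3LYP-D3(BJ)/def2-SVP. The transition state is central in both members. Attention turns to C1-C3, the new bond at the carbon that carries the varied group. The share of its change in bond order that C1-C3 has made at the transition state of the amino member, 67%, is larger than that at the transition state of the methyl member, 48%. N9-C4, the other new bond, stands at the carbon bearing the hydroxyl group. The share of its change in bond order that N9-C4 has made at the transition state of the amino member, 44%, is smaller than that at the transition state of the methyl member, 74%. C1-C3 is further along than N9-C4 at the transition state of the amino member, whereas at the transition state of the methyl member, C1-C3 is less advanced than N9-C4. C1-N9 is the bond that breaks. At the transition state of the amino member, C1-N9 is less advanced than N9-C4, and at the transition state of the methyl member, C1-N9 is less advanced than N9-C4. The two members are about the same in the share of its change in bond order that C1-N9 has made, the charge on C1 and the charge on C4, all at the transition state.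

Charges on the reacting atoms come next. The charge on N9 at the transition state of the amino member, -0.40 e, is more negative than that at the transition state of the methyl member, -0.25 e, and the charge on C3 at the transition state of the amino member, -0.13 e, is more positive than that at the transition state of the methyl member, -0.33 e.

The step ends at `C=C(C)[C@@H](N)[C@H](N)O` for the amino member and at `C=C(C)C(C)C(N)O` for the methyl member. In the calculation, the reaction energy in electronic energy between the minima at the two ends of the path at ωB97M-V/def2-TZVP//B3LYP-D3(BJ)/def2-SVP in the gas phase for the amino member, -14.2 kcal/mol, is lower than that for the methyl member, -12.0 kcal/mol.

Does the share of change in C1-C3 go along with the barrier here?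

In this pair the lower barrier in electronic energy above the complex of the two partners at ωB97M-V/def2-TZVP//B3LYP-D3(BJ)/def2-SVP in the gas phase goes with the larger share of its change in bond order that C1-C3 has made at the transition state.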